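As drawn, `c1ccc([C@@H:8]([O:9][CH:1]=[CH2:2])[CH:5]=[CH2:4])nc1` carries three groups on the stereocentre C8: a pyridine ring attached through the carbon next to its nitrogen, the vinyl group made of C5 and C4, and the oxygen O9, which in turn bears the vinyl unit made of C1 and C2. The product `c1ccc(/[CH:8]=[CH:5]\[CH2:4][CH2:2][CH:1]=[O:9])nc1` is an aldehyde. On the way there C2-C4 forms and O9-C8 breaks. C1-O9 rises to a double bond, as does C8-C5. C2-C1 drops to a single bond, and so does C5-C4. The reacting atoms form a ring of six atoms at the transition state, and its shape is a boat.

The forecaster reasoned that a boat should lie above the chair usually taken by the parent ether. It reasoned that the pyridine ring on C8 would stabilise positive charge at that carbon as its bond to oxygen gives way, and that the conjugation of the new alkene with the ring would already be felt at the saddle point. It expected the count from the lowest reactant minimum to add the cost of leaving a favourable conformation. For the reaction energy, the forecaster thought that the new carbonyl group and the conjugated alkene should give a strong driving force, and that the cis geometry would take something back.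

A convention is needed before any energy: unless something else is named, an energy here is an electronic energy at ωB97M-V/def2-TZVP on geometries from B3LYP-D3(BJ)/def2-SVP in the gas phase, and a barrier is counted from the reactant at its lowest located minimum. For this saddle point the calculation gives a barrier of 37.5 kcal/mol in electronic energy above the reactant at its lowest located minimum at ωB97M-V/def2-TZVP//B3LYP-D3(BJ)/def2-SVP in the gas phase. On the height of the barrier, the blind forecast of 31.0 kcal/mol for the barrier in electronic energy above the reactant at its lowest located minimum at ωB97M-V/def2-TZVP//B3LYP-D3(BJ)/def2-SVP in the gas phase came out 6.5 kcal/mol too low. The blind forecast of -20.0 kcal/mol for the reaction energy in electronic energy between the separate, relaxed molecules of the two sides at ωB97M-V/def2-TZVP//B3LYP-D3(BJ)/def2-SVP in the gas phase came out 1.4 kcal/mol too low, which counts as a hit.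

The same saddle point can then be quoted in other kinds of energy. Going from electronic energy to electronic energy with zero-point energy at B3LYP-D3(BJ)/def2-SVP in the gas phase lowers the barrier, counted from the reactant at its lowest located minimum, by 1.4 kcal/mol. Going from electronic energy to enthalpy at B3LYP-D3(BJ)/def2-SVP in the gas phase lowers the barrier, counted from the reactant at its lowest located minimum, by 1.7 kcal/mol. With the harmonic entropy included, going from electronic energy to free energy (harmonic, 1 atm) at B3LYP-D3(BJ)/def2-SVP in the gas phase moves the barrier, counted from the reactant at its lowest located minimum, by 0.4 kcal/mol, which counts as about the same. In the treatment of low modes after Grimme, the entropy of each vibration is placed between that of a harmonic oscillator and that of a free rotor, closer to the rotor the softer the vibration, while zero-point energy and enthalpy stay harmonic. Treated this way, the step has a barrier of 36.7 kcal/mol in free energy (low modes after Grimme, 1 atm) above the reactant at its lowest located minimum at ωB97M-V/def2-TZVP//B3LYP-D3(BJ)/def2-SVP in the gas phase. At the other standard state it has a barrier of 36.7 kcal/mol in free energy (low modes after Grimme, 1 M) above the reactant at its lowest located minimum at ωB97M-V/def2-TZVP//B3LYP-D3(BJ)/def2-SVP in the gas phase.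

There remains the starting point of the count. Taken from the other zero available here, the result is a barrier of 31.7 kcal/mol in electronic energy above the minimum at the reactant end of the path at ωB97M-V/def2-TZVP//B3LYP-D3(BJ)/def2-SVP in the gas phase.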